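How high a barrier separates the radical carbon of this thiazole ring from the terminal alkene carbon of the side chain next to it?

The step as drawn: `[CH:7](CN(c1[c:3]nc(s1)[C@]12[C@@H](C[C@@H](OC2)C)CSC(=N1)N)C(c1ccc(OC(F)F)cn1)=O)=[CH2:8]>>O1[C@@H](C)C[C@H]2CSC(=N[C@@]2(c2n[c:3]3c(s2)N(C(=O)c2ccc(cn2)OC(F)F)C[CH:7][CH2:8]3)C1)N`

The change drawn is an attack of an aryl radical on an allyl group that closes a six-membered ring.

What does the drawing tell us? C3 is a ring carbon bonded to the ring nitrogen and to the ring carbon that carries the amide nitrogen, and it bears no hydrogen and no substituent. That amide nitrogen holds two groups: a carbonyl attached to a pyridine ring with a difluoromethoxy group, and the allyl group, whose methylene is attached to C7, with C7 double-bonded to C8.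

Which bonds must change? C8-C3 forms, and it is the one new bond drawn. C8-C7 falls to a single bond, and in the product the unpaired electron sits on C7. The product carries a new six-membered ring fused to the thiazole.

So what has to be known next? How close are the two carbons at the saddle point, and how much has the double bond changed there?

For the forming bond, the calculation gives C8-C3 at 2.29 Å at the saddle point, against C8-C3 at 1.49 Å at the product end of the path.

And the double bond? The optimised structures have C8-C7 at 1.32 Å at the reactant end, C8-C7 at 1.35 Å in the transition structure and C8-C7 at 1.49 Å at the path's product end.

What does this geometry cost? The energies here share one convention: values are gas-phase electronic energy, measured from the minimum at the start of the path.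

Both geometries and energies come from the neural network potential OrbMol v2.

For this ring closure the computation yields a barrier of 5.7 kcal/mol. The barrier is that of a single initial conformer.

And where does the step finish? The balance is a -40.6 kcal/mol reaction energy, between the two end minima. The potential stands in for ωB97M-V/def2-TZVPD.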